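`C[CH2:1][C:3](C)(C)[NH:8]/[CH:4]=[CH:6]/N`

Which bonds have to be made and broken, C1-C6 and C3-C1 among them, in the step `C[CH2:1][C:3](C)(C)[NH:8]/[CH:4]=[CH:6]/N>>C[CH2:1][C@@H:6](N)/[CH:4]=[NH+:8]\[C-:3](C)C`, and where does its barrier stand among the steps of its class? A carbon-carbon bond forms, a carbon-carbon bond breaks, a carbon-nitrogen single bond becomes a double bond and a carbon-carbon double bond becomes a single bond: this pattern the step shares with the other members of its class, steps that start from one molecule, all from a public data set, all recomputed alike. Membership goes by the changing bonds and by which of them share an atom, not by what else the molecule bears; the largest member has 9 non-hydrogen atoms. The reactant is a single open-chain molecule with no formal charges. C3 is a saturated carbon bearing two methyl groups, N8 and C1, and C1 is the methylene end of an ethyl group. N8 carries one hydrogen and links C3 to C4. C4 and C6 share a carbon-carbon double bond, each of them bears one hydrogen, and C6 also bears an amino group. C1-C6 forms and C3-C1 breaks, while C4-C6 drops to a single bond. In the product, C6 bears the ethyl group, the amino group, one hydrogen and C4, and it is drawn as a stereocentre. The new double bond lies between C4 and N8, and N8 bears one hydrogen and a formal positive charge. C3, now bonded only to its two methyl groups and N8, carries a formal negative charge. Geometries from B3LYP-D3(BJ)/def2-SVP; on them electronic energies in the gas phase, barriers from the minimum at the reactant end of the path. The barrier of this step: 72.6 kcal/mol at M06-2X/def2-TZVP; 73.9 kcal/mol at ωB97M-V/def2-TZVP; the move, +1.3 kcal/mol. For that change the class's median is +0.4 kcal/mol over 38 steps computed alike; eight of ten lie between -1.2 kcal/mol and +1.5 kcal/mol; this step lies inside that span. A small median move, +0.4 kcal/mol: the allowance is what to mind; for a next step of this class computed alike, add the class's median to its barrier at M06-2X/def2-TZVP and allow 1.6 kcal/mol either way for the barrier at ωB97M-V/def2-TZVP: the sum lay that near in eight of ten or more of the steps counted. On this step itself the barrier at M06-2X/def2-TZVP lies 1.3 kcal/mol from the one at ωB97M-V/def2-TZVP; the median added brings it to 73.0 kcal/mol, 0.9 kcal/mol away: within the allowance. This step belongs to the 38 steps counted.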